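What has to be known before any energy? Start with the drawing: `CC[N-:7]/[N+:2](C)=[N:3]/C.CO[CH:8]=[CH2:5]>>CC[N:7]1[N:2](C)[N:3](C)[C@@H:8](OC)[CH2:5]1`. N7, one end of the three-nitrogen chain, carries an ethyl group and the formal negative charge. N2, the middle atom, carries a methyl group and the formal positive charge. N3, the other end, carries a methyl group of its own. On the alkene, C8 carries the methoxy group and C5 is a methylene end. N3-C8 and N7-C5 are the two new bonds, so a five-membered ring closes in the product through N7, N2, N3, C8 and C5. N3-N2 drops to a single bond, and C8-C5 drops to a single bond.

The step drawn here, read from left to right, is a 1,3-dipolar cycloaddition of an azimine to an alkene.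

The drawing gives connections and charges, and it gives no height for a barrier. The saddle point and the minima on both sides were optimised at B3LYP-D3(BJ)/def2-SVP, and each other level here is a single point on those geometries. At the saddle point the reacting atoms form a ring of five atoms, and the shape is exo. A sceptic has two questions. How high is the barrier at each level? And how far does each number differ from the one at the geometry's own level?

Throughout, energies are given in electronic energy at B3LYP-D3(BJ)/def2-SVP in the gas phase and a barrier is counted from the separated molecules, unless something else is named. The starting number has to come first, and the calculation finds a 16.3 kcal/mol barrier above the separated molecules, in electronic energy at B3LYP-D3(BJ)/def2-SVP in the gas phase. What do the single points say? The first of them yields a 16.4 kcal/mol barrier above the separated molecules, in electronic energy at M06-2X/6-31G(d)//B3LYP-D3(BJ)/def2-SVP in the gas phase. The second comes to an 18.8 kcal/mol barrier above the separated molecules, in electronic energy at M06-2X/6-311+G(d,p)//B3LYP-D3(BJ)/def2-SVP in the gas phase.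

What lies between the two ends of the step? Between reactants and product the calculation places a -29.4 kcal/mol reaction energy between the separate, relaxed molecules of the two sides, in electronic energy at B3LYP-D3(BJ)/def2-SVP in the gas phase. The first single point has a -37.8 kcal/mol reaction energy between the separate, relaxed molecules of the two sides, in electronic energy at M06-2X/6-31G(d)//B3LYP-D3(BJ)/def2-SVP in the gas phase. The second has a -33.8 kcal/mol reaction energy between the separate, relaxed molecules of the two sides, in electronic energy at M06-2X/6-311+G(d,p)//B3LYP-D3(BJ)/def2-SVP in the gas phase.

How far, then, does each barrier stand from the starting number? For the first single point, going from B3LYP-D3(BJ)/def2-SVP to M06-2X/6-31G(d)//B3LYP-D3(BJ)/def2-SVP, in electronic energy in the gas phase, moves the barrier, counted from the separated molecules, by 0.1 kcal/mol: the two values count as about the same. For the second, going from B3LYP-D3(BJ)/def2-SVP to M06-2X/6-311+G(d,p)//B3LYP-D3(BJ)/def2-SVP, in electronic energy in the gas phase, raises the barrier, counted from the separated molecules, by 2.5 kcal/mol.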